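Two bonds change in `Fc1cc(F)cc(-c2cc[c:8]([N+:9]#[C-:2])cc2)c1>>Fc1cc(F)cc(-c2cc[c:8]([C:2]#[N:9])cc2)c1`: C8-C2 forms and C8-N9 breaks. The step drawn here, read from left to right, is a rearrangement of an isocyanide to a nitrile. In the reactant as drawn, the ring carbon C8 carries N9, which bears a formal positive charge, and C2 is the terminal atom with a formal negative charge. In the product, the same ring carbon carries C2, N9 is the terminal atom, and neither atom bears a formal charge. C2 and N9 stay joined by a triple bond on both sides. The second ring, with its two fluorine atoms, has no bond that changes.

How high is the saddle point between these two structures, and what exactly does that height mean? Which kind of energy is being quoted, and what becomes of the number when the kind of energy, the level of theory or the medium is changed? To begin, energies are given in electronic energy at ωB97M-V/def2-TZVP//B3LYP-D3(BJ)/def2-SVP in the gas phase, unless something else is named, and a barrier is counted from the reactant at its lowest located minimum. For the bare height of the saddle point, the calculation finds a barrier of 37.2 kcal/mol in electronic energy above the reactant at its lowest located minimum at ωB97M-V/def2-TZVP//B3LYP-D3(BJ)/def2-SVP in the gas phase.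

The first rung beyond it carries a barrier of 35.5 kcal/mol in electronic energy with zero-point energy above the reactant at its lowest located minimum at ωB97M-V/def2-TZVP//B3LYP-D3(BJ)/def2-SVP in the gas phase. The next rung carries a barrier of 35.4 kcal/mol in enthalpy above the reactant at its lowest located minimum at ωB97M-V/def2-TZVP//B3LYP-D3(BJ)/def2-SVP in the gas phase. With all modes harmonic, the calculation places the saddle point at a barrier of 35.3 kcal/mol in free energy (harmonic, 1 atm) above the reactant at its lowest located minimum at ωB97M-V/def2-TZVP//B3LYP-D3(BJ)/def2-SVP in the gas phase. The free energy of activation is the difference in free energy between the transition state and the reactant, and it is the quantity that enters a rate expression. Changing the treatment of the low modes yields a barrier of 35.3 kcal/mol in free energy (low modes after Grimme, 1 atm) above the reactant at its lowest located minimum at ωB97M-V/def2-TZVP//B3LYP-D3(BJ)/def2-SVP in the gas phase. Changing the standard state instead yields a barrier of 35.3 kcal/mol in free energy (harmonic, 1 M) above the reactant at its lowest located minimum at ωB97M-V/def2-TZVP//B3LYP-D3(BJ)/def2-SVP in the gas phase. With both changes, the value is a barrier of 35.3 kcal/mol in free energy (low modes after Grimme, 1 M) above the reactant at its lowest located minimum at ωB97M-V/def2-TZVP//B3LYP-D3(BJ)/def2-SVP in the gas phase.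

The next question concerns the method: the structures stay as they are, so what becomes of the barrier under other functionals and basis sets? With the saddle point and the minima on both sides kept as optimised at B3LYP-D3(BJ)/def2-SVP, the barrier in electronic energy above the reactant at its lowest located minimum in the gas phase comes to 42.1 kcal/mol at B3LYP-D3(BJ)/def2-SVP, 38.0 kcal/mol at M06-2X/def2-TZVP, 41.1 kcal/mol at PBE0-D3(BJ)/def2-SVP, 38.9 kcal/mol at ωB97X-D/def2-TZVP and 37.2 kcal/mol at ωB97M-V/def2-TZVP. Taken one at a time, going from B3LYP-D3(BJ)/def2-SVP to M06-2X/def2-TZVP//B3LYP-D3(BJ)/def2-SVP, in electronic energy in the gas phase, lowers the barrier, counted from the reactant at its lowest located minimum, by 4.0 kcal/mol. In the same way, going from B3LYP-D3(BJ)/def2-SVP to ωB97X-D/def2-TZVP//B3LYP-D3(BJ)/def2-SVP, in electronic energy in the gas phase, lowers the barrier, counted from the reactant at its lowest located minimum, by 3.1 kcal/mol, and going from B3LYP-D3(BJ)/def2-SVP to PBE0-D3(BJ)/def2-SVP//B3LYP-D3(BJ)/def2-SVP, in electronic energy in the gas phase, moves the barrier, counted from the reactant at its lowest located minimum, by 1.0 kcal/mol, which counts as about the same.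

Last comes the medium, with two solvents, each in two continuum models. Going from the gas phase to a conductor-like polarizable continuum model of acetonitrile at B3LYP-D3(BJ)/def2-SVP, in electronic energy, moves the barrier, counted from the reactant at its lowest located minimum, by 0.3 kcal/mol, which counts as about the same, and going from the gas phase to the SMD (solvation model based on density) continuum model of acetonitrile at B3LYP-D3(BJ)/def2-SVP, in electronic energy, moves the barrier, counted from the reactant at its lowest located minimum, by 0.5 kcal/mol, which counts as about the same. With the second solvent, going from the gas phase to a conductor-like polarizable continuum model of toluene at B3LYP-D3(BJ)/def2-SVP, in electronic energy, moves the barrier, counted from the reactant at its lowest located minimum, by 0.2 kcal/mol, which counts as about the same, and going from the gas phase to the SMD (solvation model based on density) continuum model of toluene at B3LYP-D3(BJ)/def2-SVP, in electronic energy, moves the barrier, counted from the reactant at its lowest located minimum, by 0.3 kcal/mol, which counts as about the same.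

Where does the step lead? From `[C-]#[N+]c1ccc(-c2cc(F)cc(F)c2)cc1` it runs to `N#Cc1ccc(-c2cc(F)cc(F)c2)cc1`, with a reaction energy of -19.7 kcal/mol in electronic energy between the minima at the two ends of the path at ωB97M-V/def2-TZVP//B3LYP-D3(BJ)/def2-SVP in the gas phase. The same two minima show a reaction energy of -19.2 kcal/mol in electronic energy between the minima at the two ends of the path at B3LYP-D3(BJ)/def2-SVP in the gas phase.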